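Let us start with what is drawn. The reactant is `NC(NO)C(=O)O`, with labels `N[CH:3]([C:4](=O)O)[NH:5][OH:1]`. C3 is a carbon that carries one hydrogen and three groups: a free amino group, the carboxylic acid group through C4, and the nitrogen N5. N5 bears a hydrogen and the hydroxyl oxygen O1. On the product side we have `[H]/[N:5]=[CH:3]\N` and `O=[C:4](O)[OH:1]`. Reading across, C4-O1 forms, C3-C4 breaks, N5-O1 breaks, and C3-N5 rises to a double bond. The atoms C3, C4, O1 and N5 close a ring of four atoms at the transition state, so the acid carbon has to pass from C3 to O1 inside that small ring.

What would one expect from the drawing alone? The forecaster reasoned that O1 is the only nucleophile able to reach C4. It reasoned that C4 is electrophilic because of its doubly bonded oxygen, so that the new bond to O1 should change before C3-C4. The forecaster pictured C4 bridging C3 and O1 for a while, and it thought that C3-C4 would give way only once that bridge is there. The path should then show two stages, a bonding stage and then a fragmentation stage. The forecaster argued that the heavy-atom bonds must be reorganised a good deal before the products pay anything back, so that the transition state should be late. For the height, the forecaster thought that a neutral four-centre migration with no proton relay should cost a lot, and it expected the weak nitrogen-oxygen bond to moderate that cost.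

Now we walk the path, and we need our conventions on the board. For the energies, barriers are counted from the minimum at the reactant end of the path; unless something else is named they are given in electronic energy, in the gas phase, at B3LYP-D3(BJ)/def2-SVP. For the bonds, by bond order is meant the Wiberg bond order in the IAO basis, by charge the IAO charge.

We stop on the way up and look at the three bonds of the ring that form or break: at 25% of the stretch of the path in which the bonds change the electronic energy at B3LYP-D3(BJ)/def2-SVP in the gas phase is 36.0 kcal/mol above the minimum at the reactant end of the path, with C4-O1 at 1.81 Å (bond order 0.31), C3-C4 at 1.59 Å (0.85), N5-O1 at 1.67 Å (0.88).

Where does the top lie? In the calculation, the transition state lies at 56% of the stretch of the path in which the bonds change. The climb to that point is a barrier in electronic energy above the minimum at the reactant end of the path at B3LYP-D3(BJ)/def2-SVP in the gas phase that comes to 55.1 kcal/mol. Single-point refinement on the same geometries yields a barrier in electronic energy above the minimum at the reactant end of the path at ωB97M-V/def2-TZVP//B3LYP-D3(BJ)/def2-SVP in the gas phase that comes to 59.8 kcal/mol. On the height, then, the blind forecast of 42.0 kcal/mol for the barrier in electronic energy above the minimum at the reactant end of the path at B3LYP-D3(BJ)/def2-SVP in the gas phase was 13.1 kcal/mol too low. The blind forecast that the transition state would be late does not hold: judged by how far the bond changes have come, the transition state is central.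

How do the three bonds stand relative to each other at the top? We find that C4-O1 is further along than C3-C4 at the transition state, and at the transition state, N5-O1 and C4-O1 are about equally far along.

Next we look at the far side, close to the product end, where the two fragments are to be recognised: at 97% of the stretch of the path in which the bonds change the electronic energy at B3LYP-D3(BJ)/def2-SVP in the gas phase is 12.7 kcal/mol above the minimum at the reactant end of the path, with C4-O1 at 1.39 Å (bond order 1.00), C3-C4 at 2.16 Å (0.08), N5-O1 at 2.15 Å (0.03).

That leaves two questions about the course of the whole path. As for the number of stages, the blind forecast that the path would run in two stages does not hold: along the path the bonds change in one stage. Concerning the sequence of the new bond and the carbon-carbon bond, the forecast that C4-O1 would change before C3-C4 along the path has the numbers leaning in its favour: they put C4-O1 ahead, though not by enough on every measure for a firm call.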